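`CCCc1cc[n:5]cc1.[CH2:6]1[O:2][O:1]1`

Let me start with the atoms that react. N5 is the nitrogen of a six-membered ring, and it bears no substituent. The propyl group sits on the ring carbon para to N5. O2 is bonded to O1 and to C6. O1 is bonded to C6 too, so these three atoms make a three-membered ring. C6 carries two hydrogens.

I write the step down: `CCCc1cc[n:5]cc1.[CH2:6]1[O:2][O:1]1>>CCCc1cc[n+:5]([O-:2])cc1.[CH2:6]=[O:1]`.

As drawn, from left to right, this step is an oxidation of a pyridine at nitrogen to its N-oxide by a dioxirane.

Now I read the bonds off the drawing. N5-O2 forms. O2-O1 breaks. O2-C6 breaks. O1-C6 rises to a double bond. So O2 ends up on N5, and O1 stays on C6 in formaldehyde.

What would someone expect from the structures alone? The forecaster reasoned that the lone pair on N5 would attack O2 along the line of O2-O1. The forecaster argued that the weak O2-O1 bond would make O2 easy to attack. It thought that the propyl group would make N5 a slightly better nucleophile. Both effects should ease the attack, and it guessed a value for the barrier from the complex. The forecaster expected a transition state that would come early. It expected O2-O1 to change before O2-C6, since the incoming nitrogen should displace O1 directly. The forecaster pictured a path with one transition state and two stages. N5-O2 should form as O2-O1 breaks in the first stage. O2-C6 should then break in a second motion as formaldehyde leaves.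

Now I turn to the calculation. The level is B3LYP-D3(BJ)/def2-SVP in the gas phase, the energies are given in electronic energy and a barrier is counted from the complex of the two partners, unless something else is named. Charges are IAO charges and bond orders are Wiberg bond orders in the IAO basis.

I look at the three bonds on O2. In the calculation, the point at 1% of the stretch of the path in which the bonds change has an electronic energy at B3LYP-D3(BJ)/def2-SVP in the gas phase of 7.7 kcal/mol above the complex of the two partners, with 2.23 Å for N5-O2 (bond order 0.09), 1.56 Å for O2-O1 (0.88), 1.37 Å for O2-C6 (0.97).

Where does the transition state lie? 45% of the stretch of the path in which the bonds change lies before the transition state.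

How high is it? The calculation has a 24.4 kcal/mol barrier at ωB97M-V/def2-TZVP//B3LYP-D3(BJ)/def2-SVP in the gas phase, in electronic energy, above the complex of the two partners. On the path itself I read a 15.8 kcal/mol barrier at B3LYP-D3(BJ)/def2-SVP in the gas phase, in electronic energy, above the complex of the two partners. The blind forecast of 14.0 kcal/mol for the barrier in electronic energy above the complex of the two partners at B3LYP-D3(BJ)/def2-SVP in the gas phase came out 1.8 kcal/mol too low, which counts as a hit.

How far have the bonds moved at that point? The blind forecast that the transition state would be early holds: at the transition state the three forming and breaking bonds stand, on average, at 37% of their change in bond order; under 40% counts as early and over 60% as late, so it is early; the per cent of the stretch measures something else, the place on the way.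

Do the bonds change together or one after the other? The blind forecast that O2-O1 would change before O2-C6 along the path holds: along the path O2-C6 lags behind O2-O1. Taking each label, O2-O1 is half changed at 41% of the stretch of the path in which the bonds change; N5-O2 is half changed at 52% of that stretch; and O2-C6 is half changed at 69% of that stretch.

As for the shape of the path, the blind forecast that the path would run in two stages does not hold: the path has a single stage.

I stay with O2 and its three bonds. The point at 49% of the stretch of the path in which the bonds change has an electronic energy at B3LYP-D3(BJ)/def2-SVP in the gas phase of 15.6 kcal/mol above the complex of the two partners, with 1.73 Å for N5-O2 (bond order 0.57), 1.98 Å for O2-O1 (0.39), 1.47 Å for O2-C6 (0.80).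

From the point at 49% of that stretch the energy has 52.1 kcal/mol yet to fall to the minimum at the product end of the path. The calculation gives a reaction energy of -36.5 kcal/mol at B3LYP-D3(BJ)/def2-SVP in the gas phase, in electronic energy, between the minima at the two ends of the path.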